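Two aldehydes stand on the left of `C[CH:7]=O.C[CH:4](C)[CH:2]=O>>C[C:7](=O)[CH:4](C)C.O=[CH2:2]`, with a methyl group on one reacting carbonyl carbon and a branched carbon bearing two methyl groups on the other. The steps of one class all share one pattern of changing bonds between the same elements; in this step a carbon-carbon bond forms, a carbon-hydrogen bond forms, a carbon-carbon bond breaks and a carbon-hydrogen bond breaks; the members are steps that start from two molecules, taken from a public data set and computed anew. Of a structure only the changing bonds, and which of them have an atom in common, decide on membership; 10 non-hydrogen atoms is the largest member's size.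

What are the two molecules? `C[CH:7]=O` is acetaldehyde: its carbonyl carbon C7 bears a methyl group, the oxygen and H7. `C[CH:4](C)[CH:2]=O` is isobutyraldehyde: its carbonyl carbon C2 bears the oxygen, a hydrogen and C4, and C4 bears two methyl groups and a hydrogen.

Which bonds are lost? C7-H7 breaks in acetaldehyde, and C4-C2 breaks in isobutyraldehyde.

Where do H7 and C4 go? Each passes to the carbonyl carbon of the other molecule. At the saddle point, C7, H7, C2 and C4 form a ring of four atoms.

What is new in the products? The new bond C4-C7 makes `C[C:7](=O)[CH:4](C)C` a ketone, with C7 now bearing the methyl group, the oxygen and C4. The new bond C2-H7 makes `[CH2:2]=O` formaldehyde, with C2 now bearing the oxygen and two hydrogens.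

Both barriers are electronic energies in the gas phase, counted from the separated molecules, on geometries from B3LYP-D3(BJ)/def2-SVP. The barrier of this step: 71.3 kcal/mol at B3LYP-D3(BJ)/def2-SVP; 79.8 kcal/mol at ωB97M-V/def2-TZVP; the move, +8.5 kcal/mol. Eight of ten of the 86 steps of its class computed alike show a move between +4.0 kcal/mol and +8.3 kcal/mol, with a median of +5.7 kcal/mol: this step lies over the upper end of that span. For a next step computed alike expect the barrier at ωB97M-V/def2-TZVP within 2.6 kcal/mol of its barrier at B3LYP-D3(BJ)/def2-SVP plus the class's median: eight of ten or more of the counted steps lay inside. Left as it stands, this step's 71.3 kcal/mol at B3LYP-D3(BJ)/def2-SVP lies 8.5 kcal/mol from its barrier at ωB97M-V/def2-TZVP; once the median is added the distance is 2.8 kcal/mol (the sum: 77.0 kcal/mol): outside the allowance. This step belongs to the 86 steps counted.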